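I start with what is drawn. The reactant is `C/[C:6]([C:9](N)=[C:7]=O)=[CH:3]\N`. C7 is the central carbon of a cumulated unit: it carries a double bond to oxygen and a double bond to C9. C9 bears an amino group. C9 is joined by a single bond to C6, and C6 bears a methyl group. C6 is doubly bonded to C3, and C3 bears one hydrogen and a second amino group. That makes a chain of four carbons, C7, C9, C6, C3, with two amino groups, one methyl group and one oxygen hanging on it.

Now the product, `C[C:6]1=[C:9](N)[C:7](=O)[CH:3]1N`. C3 and C7 are the two ends of the chain, so a ring closes. C3-C7 forms. C9-C7 drops to a single bond. C9-C6 rises to a double bond. C6-C3 drops to a single bond. C7 keeps its oxygen as a ring ketone. At the saddle point the reacting atoms form a ring of four atoms. I commit to that: one new bond, and a double bond that moves to the middle of the chain.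

Next I need an energy, and an energy needs a convention. Here, energies are given in electronic energy at B3LYP-D3(BJ)/def2-SVP in the gas phase, unless something else is named, and a barrier is counted from the minimum at the reactant end of the path. The saddle point and the minima on both sides were optimised at that level, and every other level is a single point on those geometries.

What is open? How much does the barrier move when I change the level and keep the structures? Which way does each change go?

I take the shifts one level at a time, in the order of the names. I begin with the change that keeps the basis set: set against B3LYP-D3(BJ)/def2-SVP, B3LYP/def2-SVP//B3LYP-D3(BJ)/def2-SVP moves the barrier, counted from the minimum at the reactant end of the path, by 0.1 kcal/mol, which counts as about the same, both in electronic energy in the gas phase. I note that and go on. For the next level, set against B3LYP-D3(BJ)/def2-SVP, M06-2X/def2-TZVP//B3LYP-D3(BJ)/def2-SVP raises the barrier, counted from the minimum at the reactant end of the path, by 3.9 kcal/mol, both in electronic energy in the gas phase. Noted as well. One level remains, and here, set against B3LYP-D3(BJ)/def2-SVP, ωB97M-V/def2-TZVP//B3LYP-D3(BJ)/def2-SVP raises the barrier, counted from the minimum at the reactant end of the path, by 2.7 kcal/mol, both in electronic energy in the gas phase.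

Now the barriers themselves, in the same order. How high is the climb from the open chain to the closing ring at each level? Side by side, on the geometries optimised at B3LYP-D3(BJ)/def2-SVP, the saddle point's and those of the minima on both sides, the barrier in electronic energy above the minimum at the reactant end of the path in the gas phase comes to 18.0 kcal/mol at B3LYP-D3(BJ)/def2-SVP, 18.1 kcal/mol at B3LYP/def2-SVP, 21.9 kcal/mol at M06-2X/def2-TZVP and 20.7 kcal/mol at ωB97M-V/def2-TZVP.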